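`C1CC1[CH2:3][OH:5].C1CC1[N:8]=[CH2:9]`

A cyclopropyl group sits on C3 and another on N8. C3 also bears O5, which carries H5, and it bears H3. C9 is a methylene end, doubly bonded to N8. The step as drawn: `C1CC1[CH2:3][OH:5].C1CC1[N:8]=[CH2:9]>>C1CC1[CH:3]=[O:5].C1CC1[NH:8][CH3:9]`.

As drawn, from left to right, this step is an uncatalysed transfer of two hydrogens from an alcohol to an imine.

H3 goes from C3 to C9, and H5 goes from O5 to N8. H3-C3 and O5-H5 break, while H3-C9 and H5-N8 form. C3-O5 rises to a double bond, and C9-N8 drops to a single bond.

From these structures the forecaster reasoned that H5 should go over as a proton and H3 as a hydride. The forecaster pictured one cyclic transition state with no charged intermediate, and it expected both motions to run in one stage. The forecaster judged the bonds made and lost to be close to balanced, so the transition state should sit central. The forecaster argued that the barrier should come from H3, which would have to move between two weakly activated carbons. To the forecaster the proton was the easier partner. The forecaster reasoned that the lone pair on N8 should pull H5 early, so O5-H5 should change before H5-N8.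

Now to the path itself, from the reactant end. Energies are given in electronic energy at B3LYP-D3(BJ)/def2-SVP in the gas phase and a barrier is counted from the complex of the two partners, unless something else is named. Throughout, by bond order is meant the Wiberg bond order in the IAO basis, by charge the IAO charge.

The atoms to watch are H5 and H3, each with its two neighbours. At 7% of the stretch of the path in which the bonds change, the electronic energy at B3LYP-D3(BJ)/def2-SVP in the gas phase is 14.6 kcal/mol above the complex of the two partners, with H3-C9 at 1.93 Å (bond order 0.05), H5-N8 at 1.62 Å (0.16), H3-C3 at 1.11 Å (0.89), O5-H5 at 0.99 Å (0.72).

Where does the transition state lie? 50% of the stretch of the path in which the bonds change lies before the transition state. The blind forecast that the transition state would be central holds: at the transition state the four forming and breaking bonds stand, on average, at 49% of their change in bond order; under 40% counts as early and over 60% as late, so it is central; the per cent of the stretch measures something else, the place on the way.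

How high is the transition state? The calculation gives a barrier of 38.4 kcal/mol at ωB97M-V/def2-TZVP//B3LYP-D3(BJ)/def2-SVP in the gas phase, in electronic energy, above the complex of the two partners. Beside it stands a barrier of 31.9 kcal/mol at B3LYP-D3(BJ)/def2-SVP in the gas phase, in electronic energy, above the complex of the two partners. The blind forecast of 28.0 kcal/mol for the barrier in electronic energy above the complex of the two partners at B3LYP-D3(BJ)/def2-SVP in the gas phase lies 3.9 kcal/mol under the calculated value.

Do the bonds change together or one after the other? The blind forecast that the path would run in one stage holds: along the path the bonds change in one stage. On O5-H5 and H5-N8, the forecast that O5-H5 would change before H5-N8 along the path stays open: the calculation does not settle it. Around H5, O5-H5 has made half of its change by 45% of the stretch of the path in which the bonds change, and H5-N8 has made half of its change by 45% of that stretch. Around H3, H3-C3 has made half of its change by 57% of that stretch, and H3-C9 has made half of its change by 58% of that stretch.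

How do H3-C9 and H5-N8 stand beyond the transition state? At 77% of the stretch of the path in which the bonds change, the electronic energy at B3LYP-D3(BJ)/def2-SVP in the gas phase is 17.1 kcal/mol above the complex of the two partners, with H3-C9 at 1.16 Å (bond order 0.78), H5-N8 at 1.03 Å (0.79), H3-C3 at 1.66 Å (0.15), O5-H5 at 1.60 Å (0.11). At 77% of that stretch the path is not yet at its end: the energy there lies 22.2 kcal/mol above the minimum at the product end of the path. Overall the step has a -5.1 kcal/mol reaction energy at B3LYP-D3(BJ)/def2-SVP in the gas phase, in electronic energy, between the minima at the two ends of the path.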